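How high is the barrier of this step, and how much does that number depend on the level of theory?

Let us begin with the ring of six reacting atoms at the saddle point, and with the reaction that carries it: `C/[CH:2]=[CH:8]/[CH:4]=[O:7].C[C:6](C)=[CH:9]c1ccco1>>C[C@@H:2]1[CH:8]=[CH:4][O:7][C:6](C)(C)[C@@H:9]1c1ccco1`. Walk round that ring and you meet C2, C8, C4 and O7 from `C/[CH:2]=[CH:8]/[CH:4]=[O:7]`, then C6 and C9 from `C[C:6](C)=[CH:9]c1ccco1`. Compare the two sides and you can read off what has to change. Two bonds form, C2-C9 and O7-C6. C2-C8 drops to a single bond, C4-O7 drops to a single bond, and C9-C6 drops to a single bond, while C8-C4 rises to a double bond. As drawn, from left to right, this step is a hetero-Diels-Alder reaction of a heterodiene with an alkene.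

Before any number, you need to know where the structures come from. The saddle point and the minima on both sides were optimised at B3LYP-D3(BJ)/def2-SVP, and every other level in this answer is a single point on those geometries. The level is B3LYP-D3(BJ)/def2-SVP in the gas phase, the energies are given in electronic energy and a barrier is counted from the separated molecules, unless something else is named. That leaves three questions to hold on to. How high is the saddle point at the geometry's own level? How large is the reaction energy there? And what does each of the other levels give for these two quantities?

The climb comes out as a barrier of 17.8 kcal/mol above the separated molecules, in electronic energy at B3LYP-D3(BJ)/def2-SVP in the gas phase. Between the two ends of the step lies a reaction energy that comes to -24.4 kcal/mol between the separate, relaxed molecules of the two sides, in electronic energy at B3LYP-D3(BJ)/def2-SVP in the gas phase.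

Now we come to B3LYP/def2-SVP. Here the step has a barrier of 29.9 kcal/mol above the separated molecules, in electronic energy at B3LYP/def2-SVP//B3LYP-D3(BJ)/def2-SVP in the gas phase. Its two ends are separated by a reaction energy that comes to -12.3 kcal/mol between the separate, relaxed molecules of the two sides, in electronic energy at B3LYP/def2-SVP//B3LYP-D3(BJ)/def2-SVP in the gas phase. At B3LYP-D3(BJ)/def2-SVP, in electronic energy, the D3(BJ) dispersion term lowers the barrier, counted from the separated molecules, by 12.1 kcal/mol.

Next, let us keep that functional with the dispersion term and turn to another basis set, in B3LYP-D3(BJ)/6-31G(d). The saddle point now stands at a barrier of 18.1 kcal/mol above the separated molecules, in electronic energy at B3LYP-D3(BJ)/6-31G(d)//B3LYP-D3(BJ)/def2-SVP in the gas phase. For the step as a whole we have a reaction energy that comes to -23.5 kcal/mol between the separate, relaxed molecules of the two sides, in electronic energy at B3LYP-D3(BJ)/6-31G(d)//B3LYP-D3(BJ)/def2-SVP in the gas phase. Set against B3LYP-D3(BJ)/def2-SVP, B3LYP-D3(BJ)/6-31G(d)//B3LYP-D3(BJ)/def2-SVP moves the barrier, counted from the separated molecules, by 0.3 kcal/mol: the two values count as about the same; both barriers are in electronic energy in the gas phase.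

Three levels remain, and each has a functional of its own, though they share a basis set. What does M06-2X/def2-TZVP give? On those geometries the step has a barrier of 24.1 kcal/mol above the separated molecules, in electronic energy at M06-2X/def2-TZVP//B3LYP-D3(BJ)/def2-SVP in the gas phase. The two ends show a reaction energy that comes to -27.5 kcal/mol between the separate, relaxed molecules of the two sides, in electronic energy at M06-2X/def2-TZVP//B3LYP-D3(BJ)/def2-SVP in the gas phase. Set against B3LYP-D3(BJ)/def2-SVP, M06-2X/def2-TZVP//B3LYP-D3(BJ)/def2-SVP raises the barrier, counted from the separated molecules, by 6.3 kcal/mol; both barriers are in electronic energy in the gas phase.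

And PBE0-D3(BJ)/def2-TZVP? Its climb is a barrier of 20.6 kcal/mol above the separated molecules, in electronic energy at PBE0-D3(BJ)/def2-TZVP//B3LYP-D3(BJ)/def2-SVP in the gas phase. Alongside it stands a reaction energy that comes to -27.0 kcal/mol between the separate, relaxed molecules of the two sides, in electronic energy at PBE0-D3(BJ)/def2-TZVP//B3LYP-D3(BJ)/def2-SVP in the gas phase. Set against B3LYP-D3(BJ)/def2-SVP, PBE0-D3(BJ)/def2-TZVP//B3LYP-D3(BJ)/def2-SVP raises the barrier, counted from the separated molecules, by 2.8 kcal/mol; both barriers are in electronic energy in the gas phase.

That brings us to ωB97M-V/def2-TZVP. On the same structures we find a barrier of 23.3 kcal/mol above the separated molecules, in electronic energy at ωB97M-V/def2-TZVP//B3LYP-D3(BJ)/def2-SVP in the gas phase. The step as a whole has a reaction energy that comes to -28.5 kcal/mol between the separate, relaxed molecules of the two sides, in electronic energy at ωB97M-V/def2-TZVP//B3LYP-D3(BJ)/def2-SVP in the gas phase. Set against B3LYP-D3(BJ)/def2-SVP, ωB97M-V/def2-TZVP//B3LYP-D3(BJ)/def2-SVP raises the barrier, counted from the separated molecules, by 5.5 kcal/mol; both barriers are in electronic energy in the gas phase.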